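`[CH:3]#[N+:9][S-:7].C[C:6](C)=[CH:1]c1c(F)c(F)c(F)c(F)c1F>>C[C:6]1(C)[CH:3]=[N:9][S:7][C@@H:1]1c1c(F)c(F)c(F)c(F)c1F`

`[CH:3]#[N+:9][S-:7].C[C:6](C)=[CH:1]CC#N>>C[C:6]1(C)[CH:3]=[N:9][S:7][C@@H:1]1CC#N`

Read from left to right, both reactions drawn here are of one class: each is a 1,3-dipolar cycloaddition of a nitrile sulfide to an alkene.

Same in the pentafluorophenyl member and the cyanomethyl member: the nitrile sulfide, a chain of three heavy atoms. C3 carries one hydrogen and is triple-bonded to N9, and N9 is bonded to S7. As drawn, N9 has the positive formal charge and S7 the negative one. Also the same: most of the alkene. C6 carries two methyl groups and is double-bonded to C1, and C1 carries one hydrogen.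

Two bonds form in each reaction: C3-C6 and S7-C1. So C3 and S7, the two ends of the nitrile sulfide, each attach to one alkene carbon. Nothing breaks outright. C3-N9 goes from triple as drawn to a double bond, and C6-C1 drops to a single bond.

The one change is the group on C1, an atom that gains a bond, S7-C1. In the pentafluorophenyl member it is a benzene ring with fluorine on all five remaining ring carbons, joined to C1 through the sixth. In the cyanomethyl member it is a methylene carrying a cyano group, with the methylene carbon joined to C1.

Each product is a five-membered ring running C1, C6, C3, N9, S7 and back to C1, with no formal charges. It keeps the two methyl groups on C6, and C1 holds its hydrogen and the varied group.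

The two barriers have one kind of zero: the separated molecules; the kind of energy and the medium stay the same throughout: electronic energy, in the gas phase; which barrier is the lower is said only for gaps over 1.0 kcal/mol; each structure is the one optimised at B3LYP-D3(BJ)/def2-SVP, whatever the level of its energy.

At B3LYP-D3(BJ)/def2-SVP, the pentafluorophenyl member has a barrier of 5.6 kcal/mol and the cyanomethyl member one of 5.8 kcal/mol; the gap, 0.2 kcal/mol, is too close to call.

The barriers at ωB97M-V/def2-TZVP are 11.8 kcal/mol for the pentafluorophenyl member and 10.6 kcal/mol for the cyanomethyl member: the two lie 1.2 kcal/mol apart, and the cyanomethyl member has the lower barrier.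

Set against B3LYP-D3(BJ)/def2-SVP, ωB97M-V/def2-TZVP moves the pentafluorophenyl member's barrier by +6.2 kcal/mol and the cyanomethyl member's by +4.8 kcal/mol; taken as the cyanomethyl member's barrier less the pentafluorophenyl member's, the gap is +0.2 kcal/mol at B3LYP-D3(BJ)/def2-SVP and -1.2 kcal/mol at ωB97M-V/def2-TZVP, a move of 1.4 kcal/mol.

Among 522 counted pairs that 364 reactions of the class form, by size, the median move is 5.1 kcal/mol for a barrier and 0.4 kcal/mol for a gap, and eight gaps of ten move by 0.8 kcal/mol or less; among the 284 pairs with a called gap at B3LYP-D3(BJ)/def2-SVP the order is the same at ωB97M-V/def2-TZVP for 243, the other way round for none and too close to call for 41; this pair is one of those counted.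

Should a further pair of this class come up, the gap at ωB97M-V/def2-TZVP is estimated as the gap at B3LYP-D3(BJ)/def2-SVP, plus or minus 0.8 kcal/mol in eight cases of ten; a barrier by itself moves by 5.1 kcal/mol in the median, at least twice as far as a gap (0.4 kcal/mol); the 0.8 kcal/mol comes from the spread of the gaps' moves and holds nothing of the error of either level.

With 1.4 kcal/mol, the move of this pair's gap lies beyond the 0.8 kcal/mol that eight of ten keep; and an order that cannot be called at B3LYP-D3(BJ)/def2-SVP is called at ωB97M-V/def2-TZVP: the lower barrier is the cyanomethyl member's.

How often such an estimate holds was counted on some computed cases of the class; for further cases it may hold less often.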